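I start with what is drawn: `[N-:8]=[N+:6]=[O:5].CNC(=O)[CH:7]=[CH2:3]>>CNC(=O)[C@@H:7]1[N:8]=[N:6][O:5][CH2:3]1`. The three-atom partner `[N-:8]=[N+:6]=[O:5]` adds across the alkene `[CH2:3]=[CH:7]C(=O)NC`. O5 bonds to C3, the bare methylene end. N8 bonds to C7, and C7 carries the group. The second alkene is `[CH2:3]=[CH:7]C(C)(C)C`. It has a tert-butyl group on C7 where the first has a methylcarbamoyl group. Everything else is identical. I note where the change sits: directly on an atom that gains a bond.

The forecaster reasoned that this partner was a reluctant dipole with very low occupied orbitals. It reasoned that the filled alkene orbital would then matter most, with the alkene as the nucleophile. It expected the tert-butyl group to raise that orbital. It expected the methylcarbamoyl group to pull density out of the double bond and weaken the interaction. The forecaster judged that the penalty next to the tert-butyl group at C7 should stay small. The forecaster concluded that the tert-butyl member would have the lower barrier and it guessed a size for the gap.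

Unless something else is named, barriers are counted from the separated molecules and given in electronic energy, in the gas phase, at ωB97M-V/def2-TZVP//B3LYP-D3(BJ)/def2-SVP. The blind forecast that the tert-butyl member would have the lower barrier does not hold: the barrier in electronic energy above the separated molecules at ωB97M-V/def2-TZVP//B3LYP-D3(BJ)/def2-SVP in the gas phase for the methylcarbamoyl member, 27.2 kcal/mol, is lower than that for the tert-butyl member, 29.1 kcal/mol. Member against member, the calculation says that the barrier in electronic energy above the separated molecules at ωB97M-V/def2-TZVP//B3LYP-D3(BJ)/def2-SVP in the gas phase of the methylcarbamoyl member lies 1.9 kcal/mol below that of the tert-butyl member. Now the size of that gap. The blind forecast of 2.0 kcal/mol for the gap by which the tert-butyl member would lie below the other, both barriers taken in electronic energy above the separated molecules at ωB97M-V/def2-TZVP//B3LYP-D3(BJ)/def2-SVP in the gas phase, came out 3.9 kcal/mol too large.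

I turn to the transition states. The reacting atoms form a ring of five atoms in each. Two bonds form, O5-C3 and N8-C7. I begin at the changed atom, C7, with its new bond to N8. The tert-butyl structure has O5-C3 at 2.06 Å and N8-C7 at 2.04 Å at the transition state of the tert-butyl member. Its counterpart has O5-C3 at 2.00 Å and N8-C7 at 2.05 Å at the transition state of the methylcarbamoyl member. The bond orders are of Wiberg's kind, in the IAO basis, at B3LYP-D3(BJ)/def2-SVP. With that settled, I set the two members side by side. The two members are about the same in the N8-C7 distance, the share of its change in bond order that O5-C3 has made and the share of its change in bond order that N8-C7 has made, all at the transition state. Now O5-C3, at the methylene end. O5-C3 at the transition state of the tert-butyl member, 2.06 Å, is longer than that bond at the transition state of the methylcarbamoyl member, 2.00 Å. I place the saddle point along the path. The transition state is central in both members. Then I go to where the step ends, the ring `CNC(=O)[C@H]1CON=N1` and its partner `CC(C)(C)[C@@H]1CON=N1`. The reaction energy in electronic energy between the separate, relaxed molecules of the two sides at ωB97M-V/def2-TZVP//B3LYP-D3(BJ)/def2-SVP in the gas phase for the methylcarbamoyl member, -12.0 kcal/mol, is higher than that for the tert-butyl member, -13.3 kcal/mol. I go back to the barriers for one more comparison. The barrier in electronic energy above the separated molecules at B3LYP-D3(BJ)/def2-SVP in the gas phase for the methylcarbamoyl member, 22.3 kcal/mol, is lower than that for the tert-butyl member, 23.6 kcal/mol.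

Does the O5-C3 distance at the transition state go along with the barrier here?

In this pair the lower barrier in electronic energy above the separated molecules at ωB97M-V/def2-TZVP//B3LYP-D3(BJ)/def2-SVP in the gas phase goes with the shorter O5-C3 distance at the transition state.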